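A: In `C[C:6]1(C)[O:5][CH:8]=[C:2]1c1ccc(C(F)(F)F)cc1>>C[C:6](C)=[C:2](c1ccc(C(F)(F)F)cc1)[CH:8]=[O:5]`, two methyl groups sit on C6, C2 carries a phenyl ring with a trifluoromethyl group on it, and C8 carries one hydrogen.

B: And what joins these atoms on the left?

A: The reactant is a four-membered ring. Its members are C6, O5, C8 and C2. The double bond is drawn between C8 and C2, and O5 has C6 on one side and C8 on the other.

B: Which bonds must change to reach the right-hand side?

A: O5-C6 breaks. C8-C2 drops to a single bond. O5-C8 rises to a double bond. C2-C6 rises to a double bond.

B: What stays where it was?

A: The phenyl ring stays on C2, the hydrogen stays on C8, and the two methyl groups stay on C6. The ring is gone on the right, and C8 is an aldehyde carbon there.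

B: What do we call the step?

A: The step drawn here, read from left to right, is a four-electron ring opening of a 2H-oxete.

B: On what terms do we follow it?

A: Unless something else is named, an energy here is an electronic energy at B3LYP-D3(BJ)/def2-SVP in the gas phase, and a barrier is counted from the minimum at the reactant end of the path. Also, by bond order is meant the Wiberg bond order in the IAO basis.

B: Watch O5-C6, the bond that breaks.

A: 2% into the stretch of the path in which the bonds change, the electronic energy at B3LYP-D3(BJ)/def2-SVP in the gas phase stands at 9.8 kcal/mol above the minimum at the reactant end of the path; O5-C6 is 1.61 Å long (bond order 0.81).

B: Where does the transition state lie?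

A: The transition state lies at 61% of the stretch of the path in which the bonds change.

B: How high is it?

A: The calculation finds a barrier of 24.1 kcal/mol in electronic energy above the minimum at the reactant end of the path at B3LYP-D3(BJ)/def2-SVP in the gas phase, next to a barrier of 27.9 kcal/mol in electronic energy above the minimum at the reactant end of the path at ωB97M-V/def2-TZVP//B3LYP-D3(BJ)/def2-SVP in the gas phase.

B: How far has the bond change come there?

A: Judged by how far the bond change has come at the transition state, 59% (under 40% early, over 60% late), the transition state is central; the per cent of the stretch says where it lies on the way, which is another measure. The path runs in one stage.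

B: Where does O5-C6 reach half of its change?

A: O5-C6 reaches half of its change at 55% of the stretch of the path in which the bonds change.

B: Stay with O5-C6 beyond the transition state.

A: 98% into the stretch of the path in which the bonds change, the electronic energy at B3LYP-D3(BJ)/def2-SVP in the gas phase stands at 18.0 kcal/mol above the minimum at the reactant end of the path; O5-C6 is 2.37 Å long (bond order 0.12). The point at 98% of that stretch is not the path's end: its energy stands 36.4 kcal/mol above the minimum at the product end of the path. The calculation gives a -18.4 kcal/mol reaction energy in electronic energy between the minima at the two ends of the path at B3LYP-D3(BJ)/def2-SVP in the gas phase.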